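On the left of `[CH2:5]=[NH+:9][CH2-:3].CC(=O)N(C)[CH:6]=[CH2:2]>>CC(=O)N(C)[C@H:6]1[CH2:3][NH:9][CH2:5][CH2:2]1`, the groups at the reacting atoms can be read directly: C5 and C3 are methylene ends on either side of N9, C2 is a methylene end of the alkene, and its partner C6 carries an amide nitrogen.

As drawn, from left to right, this step is a 1,3-dipolar cycloaddition of an azomethine ylide to an alkene.

In the ylide, N9 bears one hydrogen and a formal positive charge, C3 bears a formal negative charge, and C5 is double-bonded to N9. In the alkene, the amide nitrogen on C6 carries a methyl group and an acetyl group, and C6 also bears one hydrogen. The product side holds a single molecule, a saturated five-membered ring that contains N9 and has the amide nitrogen attached at C6. Two bonds form: C5-C2 joins one methylene end of the ylide to the methylene end of the alkene, and C3-C6 joins the other methylene end of the ylide to the substituted alkene carbon. C5-N9 drops to a single bond, and C2-C6 drops to a single bond. The formal charges on C3 and N9 are gone in the product, where N9 is a neutral ring nitrogen. C6 is drawn as a stereocentre with one defined configuration.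

A reaction energy is the difference between the separate, relaxed molecules of the two sides; the energies are electronic, in the gas phase; the geometries come from B3LYP-D3(BJ)/def2-SVP and stay the same at both levels.

At B3LYP-D3(BJ)/def2-SVP this step's reaction energy is -62.1 kcal/mol; at ωB97M-V/def2-TZVP it is -68.7 kcal/mol, a shift of -6.6 kcal/mol.

Within the class, over 449 counted steps, the shift has its median at -6.9 kcal/mol; -8.5 kcal/mol to -5.0 kcal/mol holds eight of ten; among those counted, this step lies inside that span.

As to a further step of the class, take 6.9 kcal/mol off its reaction energy at B3LYP-D3(BJ)/def2-SVP to estimate the one at ωB97M-V/def2-TZVP; 1.9 kcal/mol is the margin, that span's farthest reach from its median; the margin is on the shift between the two levels alone, not on how accurate either level is.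

This step by the rule: -62.1 kcal/mol less 6.9 kcal/mol comes to -69.0 kcal/mol; at ωB97M-V/def2-TZVP the calculation gives -68.7 kcal/mol; the two values lie 0.3 kcal/mol apart, inside the margin.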